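Here is the problem as it is set. Take the reaction `CN[C:5](=O)[O:3][CH2:7][C:8](N)=O>>[O:3]=[CH2:7].CN[C:5](=O)[C:8](N)=O`, in which one molecule gives two. How high is the barrier, and what is the reaction energy? The convention for the answer: energies are given in electronic energy at B3LYP-D3/TZVP in the gas phase, unless something else is named, and a barrier is counted from the reactant as the data set optimised it on its own. The saddle point and the energies, at B3LYP-D3/TZVP, come from the RGD1 data set, which assigned the saddle point to this reaction with a trained classifier and reports no path followed from it at a DFT level; ours, on the data set's geometries, are the bond orders and charges, at B3LYP-D3(BJ)/def2-SVP.

Now look at the drawing with me. In the reactant, C5 carries a methylamino group and a carbonyl oxygen, and it is bonded to O3. O3 is bonded to the methylene carbon C7, and C7 is bonded to C8, the carbon of the primary amide group. On the product side you find formaldehyde, made of O3 and C7, and a second molecule in which C5 and C8 are joined directly.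

Which bonds must change? C5-O3 breaks. C7-C8 breaks. C5-C8 forms. C7-O3 rises to a double bond. How many atoms take part? Four, and they form a ring of four atoms at the transition state.

What would you say about the barrier from the structures alone? The forecaster reasoned that the new bond would have to join two carbonyl carbons, both of them short of electrons. It thought that the two nitrogen groups feed into their own carbonyl groups, and that this should make the two carbons even less willing to bond to each other. The forecaster judged the orbital overlap in a four-membered array to be poor. It reasoned that the loss of a small stable molecule would give some help, but it expected this help to count for little against the rest. The barrier should therefore be very high in the forecaster's view.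

And the geometry? The forecaster pictured a roughly even four-centre ring. It expected the forming and the breaking carbon-carbon bond to be of like length, and it guessed the breaking one to be slightly longer because the methylene carbon would be leaving toward its double bond with oxygen.

Now to what the calculation gives for this case. The climb comes out as a 92.2 kcal/mol barrier in electronic energy at B3LYP-D3/TZVP in the gas phase (above the reactant as the data set optimised it on its own). On the barrier: the blind forecast of 62.0 kcal/mol for the barrier in electronic energy at B3LYP-D3/TZVP in the gas phase (above the reactant as the data set optimised it on its own) lies 30.2 kcal/mol under the calculated value.

How do the two sides compare in energy? The calculation gives a 20.0 kcal/mol reaction energy in electronic energy at B3LYP-D3/TZVP in the gas phase (between the molecules of the two sides, each as the data set optimised it on its own). For the way back, from formaldehyde and its partner, it gives a 72.2 kcal/mol reverse barrier in electronic energy at B3LYP-D3/TZVP in the gas phase (above the separate products, each as the data set optimised it on its own).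

What does the ring look like at the saddle point? The calculation gives lengths of 2.10 Å for C5-C8 and 2.13 Å for C7-C8 and 1.96 Å for C5-O3 at the transition state. On the forming bond: the forecast of 2.05 Å for C5-C8 is 0.05 Å shorter than the calculated value and counts as a hit. On the breaking carbon-carbon bond: the forecast of 2.10 Å for C7-C8 is 0.03 Å shorter than the calculated value and counts as a hit.

How far has each bond come in that one picture? You need a definition here: charges are IAO charges and bond orders are Wiberg bond orders in the IAO basis, at B3LYP-D3(BJ)/def2-SVP on the data set's geometries. On the two breaking bonds: C5-O3 has made 69% of its change in bond order at the transition state, and C7-C8 has made 65% of its change in bond order. On the forming bond: C5-C8 has made 35% of its change in bond order. For the formaldehyde unit the calculation gives a C7-O3 bond order of 1.43. Where does that place the saddle point? On the average, the three forming and breaking bonds have made 56% of their change in bond order on average, and the saddle point is central.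

Answer: a barrier of 92.2 kcal/mol in electronic energy at B3LYP-D3/TZVP in the gas phase (above the reactant as the data set optimised it on its own); a reaction energy of 20.0 kcal/mol in electronic energy at B3LYP-D3/TZVP in the gas phase (between the molecules of the two sides, each as the data set optimised it on its own).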